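The forecaster saw the drawn structures of this step, the bonds that change, the level of theory, the medium and what was asked. It saw no number of the calculation: no length, no energy, no bond order. The reacting atoms carry labels, and these labels serve throughout. The step as drawn is `O=c1o[cH:5][cH:1][cH:9][c:4]1F.Br[C:2]#[CH:6]>>O=C1O[C@H:5]2[CH:1]=[CH:9][C@:4]1(F)[C:2](Br)=[CH:6]2`. The step drawn here, read from left to right, is a Diels-Alder reaction of a 2-pyrone with an alkyne. Partner A is `O=c1o[cH:5][cH:1][cH:9][c:4]1F`, which bears C1, C4, C5 and C9, and partner B is `[CH:6]#[C:2]Br`, which bears C2 and C6.

Partner A is a six-membered ring that holds one oxygen atom and a carbonyl carbon. The ring oxygen is joined to C5 on one side and to the carbonyl carbon on the other. C4 stands next to the carbonyl carbon and bears the fluorine, while C1 and C9 link C5 to C4 and carry hydrogens. Partner B has a triple bond between C2, which bears the bromine, and C6, which bears a hydrogen. Two bonds form, C4-C2 and C5-C6, and no bond breaks. In the drawn product C4-C9 drops to a single bond, C1-C5 drops to a single bond and C9-C1 rises to a double bond. C2-C6 goes from a triple to a double bond. The carbonyl carbon and the ring oxygen now bridge C4 and C5.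

From these drawings the forecaster reasoned that the two new contacts would be unequal. It thought the fluorine and the bromine would be large beside a hydrogen. It reasoned that the C4-C2 contact would be the crowded one for that reason. The forecaster mistook C5 for the more electron-rich end of partner A, though conjugation with the carbonyl makes C5 the electrophilic end. It thought C6 would be the more electrophilic end of partner B. The forecaster concluded that both effects would point one way. C5-C6 should be the shorter bond at the transition state and C4-C2 the longer one, and the forecaster guessed a length for each.

The forecaster reasoned that giving up the delocalization of the ring would make partner A a somewhat reluctant reaction partner. It judged that the bromine would activate partner B only weakly. It thought the fluorine would do little for a normal-demand pairing. The forecaster assumed that an alkyne would be a little harder to engage than an alkene. Against that it expected some help from the favourable energy of the adduct. From these points the forecaster guessed one value for the barrier. The forecaster concluded from its guessed lengths that the transition state would be central.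

Now the computed geometry. The calculation locates a saddle point with a single imaginary frequency of 481i cm-1. The path runs in one stage. The optimised structure places C4-C2 at 2.39 Å at the transition state. The forecast of 2.45 Å for C4-C2 is 0.06 Å longer than the calculated value and counts as a hit. For the other new bond the same structure has C5-C6 at 2.17 Å. The forecast of 2.15 Å for C5-C6 is 0.02 Å shorter than the calculated value and counts as a hit. C5-C6 at the transition state, 2.17 Å, is shorter than C4-C2, 2.39 Å. The product end supplies the reference, with C4-C2 at 1.53 Å at the product end of the path and C5-C6 at 1.52 Å. Along the motion that crosses the saddle point, C4-C2 makes up 41% of the stretching of the two forming bonds in the imaginary mode, and C5-C6 makes up 59% of the stretching of the two forming bonds in the imaginary mode.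

The next question is how far the bonding has moved, and here by bond order is meant the Wiberg bond order in the IAO basis, by charge the IAO charge, at B3LYP-D3(BJ)/def2-SVP. The two new bonds stand at a C4-C2 bond order of 0.24 at the transition state and a C5-C6 bond order of 0.35. The former triple bond of partner B keeps a C2-C6 bond order of 2.44. The ring of partner A shows a C9-C1 bond order of 1.43, a C4-C9 bond order of 1.39 and a C1-C5 bond order of 1.37. Measured against the whole path, C4-C2 has made 25% of its change in bond order, and C5-C6 has made 35% of its change in bond order. The two forming bonds have made 30% of their change in bond order on average, with a synchronicity of 0.83 at the transition state. As to the look of the transition state, the blind forecast that the transition state would be central does not hold: the transition state is early.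

Charge and orbitals come next. Across the two molecules, partner A has given up 0.05 e of charge at the transition state, and partner B has taken up 0.05 e of charge at the transition state. On the orbital side, the gap from the HOMO of partner B to the LUMO of partner A at B3LYP-D3(BJ)/def2-SVP, 5.4 eV, is smaller than the gap from the HOMO of partner A to the LUMO of partner B at B3LYP-D3(BJ)/def2-SVP, 6.8 eV.

That leaves the energies. For these, the level is ωB97M-V/def2-TZVP//B3LYP-D3(BJ)/def2-SVP in the gas phase and the energies are given in electronic energy with zero-point energy, unless something else is named; a barrier is counted from the separated molecules. Over the whole step the calculation arrives at a -40.9 kcal/mol reaction energy in electronic energy with zero-point energy between the separate, relaxed molecules of the two sides at ωB97M-V/def2-TZVP//B3LYP-D3(BJ)/def2-SVP in the gas phase. Reaching the saddle point costs each partner something. The electronic distortion energy of partner B at B3LYP-D3(BJ)/def2-SVP in the gas phase, 14.0 kcal/mol, is smaller than that of partner A, 16.6 kcal/mol. The 16.6 kcal/mol of electronic energy to distort partner A, the 14.0 kcal/mol of electronic energy to distort partner B and the electronic interaction energy of -13.7 kcal/mol between them add up to the barrier of 16.9 kcal/mol in electronic energy above the separated molecules at B3LYP-D3(BJ)/def2-SVP in the gas phase. The final figure for the climb is a 22.3 kcal/mol barrier in electronic energy with zero-point energy above the separated molecules at ωB97M-V/def2-TZVP//B3LYP-D3(BJ)/def2-SVP in the gas phase. The blind forecast of 24.0 kcal/mol for the barrier in electronic energy with zero-point energy above the separated molecules at ωB97M-V/def2-TZVP//B3LYP-D3(BJ)/def2-SVP in the gas phase lies 1.7 kcal/mol over the calculated value and counts as a hit.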